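The bonds that have to be made and broken are read from the reaction as drawn: `F[C:2]F.c1coc([C:9]2=[CH:3]CCC2)c1>>F[C:2]1(F)[C@@H:3]2CCC[C@:9]12c1ccco1`. The step drawn here, read from left to right, is an addition of a singlet carbene to an alkene (cyclopropanation). Two bonds form, C2-C3 and C2-C9, and both of them end at the same carbon, C2. On the left, C2 belongs to difluorocarbene, a neutral molecule of three atoms in which this carbon carries two fluorine atoms and nothing else. The second reactant is a cyclopentene, a five-membered carbocycle. Its double bond joins C3 to C9. C3 bears one hydrogen and a methylene group of the ring. C9 bears a further ring methylene group and a furan ring, attached through the furan carbon next to the oxygen. On the right stands one molecule, a bicyclic compound in which a three-membered ring and a five-membered ring share one edge. No bond is gone outright, and C3-C9 drops to a single bond. The new ring consists of C2, C3 and C9, and its shared edge is C3-C9. In the product, C2 is bonded to two fluorine atoms, C3 and C9. C3 is bonded to hydrogen, C2, C9 and a ring methylene group. C9 is bonded to C2, C3, a ring methylene group and the furan carbon.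

The energies are electronic, in the gas phase; the two levels differ in how the energy is computed, not in the structures: the geometries are those of B3LYP-D3(BJ)/def2-SVP; each reaction energy is taken between the separate, relaxed molecules of the two sides. The reaction energy of this step is -47.1 kcal/mol at B3LYP/def2-SVP, -51.3 kcal/mol at B3LYP-D3(BJ)/def2-SVP; that is a shift of -4.2 kcal/mol. Over 153 counted steps of this class, the shift has a median of -4.2 kcal/mol, eight of ten from -7.0 kcal/mol to -3.4 kcal/mol; this step, one of those counted, lies inside that span. For a further step in this class, take 4.2 kcal/mol off the value at B3LYP/def2-SVP, and the result estimates that step's reaction energy at B3LYP-D3(BJ)/def2-SVP, usually to within 2.8 kcal/mol, as far as that span reaches from the median; it is the shift's spread that the margin measures: how near either level comes to the true value is another matter; a margin of more than half the median (2.8 kcal/mol on 4.2 kcal/mol) leaves the sign of the shift settled in eight cases of ten and its size open between -7.0 kcal/mol and -3.4 kcal/mol: what carries over is which way, not how far. Worked on this step, -47.1 kcal/mol less 4.2 kcal/mol makes -51.3 kcal/mol: the value at B3LYP-D3(BJ)/def2-SVP, to the tenth; taken over unchanged, the value at B3LYP/def2-SVP would lie 4.2 kcal/mol from the one at B3LYP-D3(BJ)/def2-SVP.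

How often such an estimate holds was counted on some computed cases of the class; for further cases it may hold less often.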